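`[H]/N=[CH:5]\[N:1](N)/[CH:9]=[N:4]/[H]`

Start with what sits on the reacting atoms in the drawing. N1 is a nitrogen with three single bonds: one to an amino group, one to C5 and one to C9. C5 carries one hydrogen and a double bond to an unlabelled nitrogen with a hydrogen of its own. C9 carries one hydrogen and a double bond to N4, which also bears a hydrogen. On the board you have the step as drawn: `[H]/N=[CH:5]\[N:1](N)/[CH:9]=[N:4]/[H]>>[H]/N=[CH:5]\[NH:4]/[CH:9]=[N:1]/N`. The steps classed with this one are steps that start from one molecule, taken from two public data sets and computed anew; they share one pattern of bonds with it: a carbon-nitrogen bond forms, a carbon-nitrogen bond breaks, a carbon-nitrogen single bond becomes a double bond and a carbon-nitrogen double bond becomes a single bond. Membership goes by the changing bonds and by which of them share an atom, not by what else the molecule bears; the largest member has 9 non-hydrogen atoms. What kind of change is this? Reactant and product are isomers: one molecule goes in and one comes out. What passes from one nitrogen to the other? C5 does, along with the unlabelled nitrogen double-bonded to it, from N1 to N4. Which bonds change? The N1-C5 bond breaks and the new C5-N4 bond forms. The C9-N4 bond drops to a single bond, and the N1-C9 bond rises to a double bond. Where do the reacting atoms stand at the saddle point? There N1, C5, N4 and C9 form a ring of four atoms. What is new in the product? N4 now bears C5, C9 and its hydrogen, while N1 bears the amino group and a double bond to C9. Geometries from B3LYP-D3(BJ)/def2-SVP; on them electronic energies in the gas phase, barriers from the minimum at the reactant end of the path. 51.4 kcal/mol at B3LYP-D3(BJ)/def2-SVP, 51.0 kcal/mol at ωB97M-V/def2-TZVP: this step's barrier moves by -0.4 kcal/mol between the two. In its class, 83 steps computed alike, the same change comes to -0.6 kcal/mol in the median and to between -2.2 kcal/mol and +4.5 kcal/mol in eight of ten: this step lies inside that span. The class's median move, -0.6 kcal/mol, is smaller than the allowance, so it is the allowance that counts; for a next step of this class computed alike, add the class's median to its barrier at B3LYP-D3(BJ)/def2-SVP and allow 5.1 kcal/mol either way for the barrier at ωB97M-V/def2-TZVP: eight of ten or more of the counted steps lay inside. This step's own two misses: 0.4 kcal/mol with nothing added, 0.2 kcal/mol with the median added (50.8 kcal/mol against 51.0 kcal/mol); the second is within the allowance. This step is one of the 83 steps counted.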